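`FC(F)(F)[C:7]#[CH:8].Cl[B:4](Cl)[Cl:1]>>FC(F)(F)/[C:7](=[CH:8]/[B:4](Cl)Cl)[Cl:1]`

`CC[C:7]#[CH:8].Cl[B:4](Cl)[Cl:1]>>CC/[C:7](=[CH:8]/[B:4](Cl)Cl)[Cl:1]`

As drawn, from left to right, either reaction is a haloboration of an alkyne, boron and the halogen adding to one side over four centres.

The one change between the two drawings is the group on C7: the trifluoromethyl member has a trifluoromethyl group there, and the ethyl member has an ethyl group. In each member the organic partner is a terminal alkyne. C8 is its end carbon and carries one hydrogen, and C7 is the inner carbon of the triple bond. In the trifluoromethyl member, the group on C7 is a single carbon bearing three fluorines. In the ethyl member, it is a chain of two carbons. The other partner is boron trichloride in both reactions, with three chlorines on B4, and Cl1 is the chlorine that takes part. Two bonds form, C8-B4 and C7-Cl1, and one bond breaks, B4-Cl1. C8-C7, a triple bond in the alkyne, is a double bond in the product. The varied group sits directly on a reacting atom: C7 is one end of the new C7-Cl1 bond. Each product is an alkene with Cl1 and the varied group on C7, and with its hydrogen and a boron bearing two chlorines on C8. As drawn, B4 and Cl1 stand on one side of the C8-C7 double bond.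

Gaps of 1.0 kcal/mol or less are left uncalled; one set of geometries, from the gas phase, serves both media; all barriers here are electronic energies from one level, B3LYP-D3(BJ)/def2-SVP; for either member a barrier is the height above the separated molecules.

The barriers in the gas phase are 19.8 kcal/mol for the trifluoromethyl member and 7.1 kcal/mol for the ethyl member, a gap of 12.7 kcal/mol with the ethyl member as the lower.

In a conductor-like polarizable continuum model of toluene, the trifluoromethyl member has a barrier of 18.8 kcal/mol and the ethyl member one of 3.9 kcal/mol; between the two lies a gap of 14.9 kcal/mol, the ethyl member being the lower.

From the gas phase to the conductor-like model of toluene the trifluoromethyl member's barrier moves by -1.0 kcal/mol and the ethyl member's by -3.2 kcal/mol; with its sign, as the ethyl member's barrier less the trifluoromethyl member's, the gap reads -12.7 kcal/mol and then -14.9 kcal/mol: a move of 2.2 kcal/mol.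

With 50 pairs of 59 reactions of this class counted, the same change of medium moves a barrier by 1.9 kcal/mol in the median and a pair's gap by 0.2 kcal/mol, sizes without sign; eight of ten gaps move by 1.0 kcal/mol or less; of the 34 pairs with a called gap in the gas phase the order is the same in the conductor-like model of toluene for 32, the other way round for none and too close to call for 2; this pair is one of those counted.

Should a further pair of this class come up, what the gap is in the gas phase serves as the estimate in the conductor-like model of toluene, and eight of ten stay within 1.0 kcal/mol of that; a single barrier is another matter: its median move, 1.9 kcal/mol, is at least twice the gap's, 0.2 kcal/mol; how true the continuum model is lies outside these numbers.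

Worked on this pair: a move of 2.2 kcal/mol, beyond the allowance of 1.0 kcal/mol; the order of the two holds, with the ethyl member the lower in the gas phase as in the conductor-like model of toluene.

How often such an estimate holds was counted on some computed cases of the class; for further cases it may hold less often.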